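`CC(=O)[N-:5][N+:4](C)=[CH2:8].N#C[CH:6]=[CH2:9]`

What changes, atom by atom, between the two sides of this step? Read from the structures, an acetyl group sits on N5 and a methyl group on N4, beside the methylene end C8 of the dipole, and a cyano group sits on C6 of the alkene, beside its methylene end C9: `CC(=O)[N-:5][N+:4](C)=[CH2:8].N#C[CH:6]=[CH2:9]>>CC(=O)[N:5]1[N:4](C)[CH2:8][C@@H:6](C#N)[CH2:9]1`. As drawn, from left to right, this step is a 1,3-dipolar cycloaddition of an azomethine imine to an alkene.

The left side holds two molecules. The azomethine imine `CC(=O)[N-:5][N+:4](C)=[CH2:8]` is drawn with a formal negative charge on N5 and a formal positive charge on N4, and its carbon-nitrogen double bond runs between C8 and N4. The alkene `N#C[CH:6]=[CH2:9]` has its double bond between C6 and C9. The right side holds one molecule, `CC(=O)[N:5]1[N:4](C)[CH2:8][C@@H:6](C#N)[CH2:9]1`, drawn with neither formal charge. Two bonds are new on the product side. C8-C6 forms, joining the methylene end of the dipole to the carbon that bears the cyano group. N5-C9 forms, joining the nitrogen that bears the acetyl group to the methylene end of the alkene. C8-N4 drops to a single bond, and C6-C9 drops to a single bond. The ring of the product has five members, two adjacent nitrogens and three carbons. C6 is the stereocentre drawn in the product.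

In this class two molecules become one; the two reaction energies told here are taken between the separate, relaxed molecules of the two sides, as the product side's energy less the reactant side's; the geometries, the harmonic frequencies and the energies all come from one level, B3LYP-D3(BJ)/def2-SVP in the gas phase; 298.15 K, every species an ideal gas at 1 atm. For this step the calculation gives a reaction energy of -45.8 kcal/mol in electronic energy and of -27.7 kcal/mol in free energy: its correction is +18.1 kcal/mol. By itself the entropy term is +14.4 kcal/mol: of two molecules' translation and rotation only one molecule's is left in the product; the remaining +3.7 kcal/mol of the correction comes from zero-point energy and thermal enthalpy. Across all classes, over 22,021 computed steps in which two molecules become one (none larger than 28 non-hydrogen atoms), the middle one of the corrections is +18.1 kcal/mol; four in five stay between +16.1 kcal/mol and +19.7 kcal/mol; for a step whose class is not counted, that gives: electronic reaction energy plus 18.1 kcal/mol, margin 2.0 kcal/mol. That count is mostly of cycloadditions, though, and a whole class of any kind can lie outside its margin, often at about 15 kcal/mol. Within the class, over 238 counted steps, the correction has its median at +18.7 kcal/mol; +17.7 kcal/mol to +19.7 kcal/mol holds four of five; this step lies inside that range. The class's rule gives a further step's reaction energy in free energy as its electronic reaction energy plus 18.7 kcal/mol, give or take 1.0 kcal/mol, as far as that range reaches from the median; such a margin covers the correction alone and says nothing of how accurate either reaction energy is. On this step the rule by the count of molecules gives -27.7 kcal/mol, which is the computed value to the tenth. The class's rule on this step: -45.8 kcal/mol plus 18.7 kcal/mol gives -27.1 kcal/mol, 0.6 kcal/mol from the computed -27.7 kcal/mol, inside the class's margin of 1.0 kcal/mol; the nearer estimate is the coarser one.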